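How high is the barrier for this ring to give off carbon dioxide, and how far does that number differ from level to level?

Start with the drawing: `O=[c:1]1[o:6][n:2][c:9](-[c:5]2ccc(-c3ccccc3F)o2)[o:7]1>>O=[C:1]=[O:6].Fc1ccccc1-c1cc[c:5]([N:2]=[C:9]=[O:7])o1`. The reactant holds a ring of five atoms: C1, O6, N2, C9 and O7. C1 carries an outer oxygen and is bonded to O6 and O7. N2 is bonded to O6 and C9. C9 carries a furan ring, joined through the furan carbon C5, and the far side of that furan holds a fluorophenyl group.

Now set the two sides against each other. C1 leaves with O6 and the outer oxygen as carbon dioxide, so C1-O7 breaks and N2-O6 breaks. C5-C9 breaks as well, and C5-N2 forms. That makes one bond that forms and three that break. C9-O7 rises to a double bond in the new group on the furan, and O6-C1 rises to a double bond in the carbon dioxide.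

As drawn, from left to right, this step is a loss of carbon dioxide from a dioxazolone to an isocyanate (the Lossen type).

How high is the saddle point of this change? How much energy separates the two sides? How far do those numbers differ between levels?

The saddle point and the minima on both sides were optimised at B3LYP-D3(BJ)/def2-SVP, and each further level is a single point on those geometries. What follows is electronic energy at B3LYP-D3(BJ)/def2-SVP in the gas phase, with each barrier counted from the reactant at its lowest located minimum, wherever nothing else is named. The calculation has a barrier of 39.7 kcal/mol above the reactant at its lowest located minimum, in electronic energy at B3LYP-D3(BJ)/def2-SVP in the gas phase. Between the two sides stands a reaction energy of -42.7 kcal/mol between the separate, relaxed molecules of the two sides, in electronic energy at B3LYP-D3(BJ)/def2-SVP in the gas phase.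

What happens when only the basis set is exchanged? That single point returns a barrier of 35.8 kcal/mol above the reactant at its lowest located minimum, in electronic energy at B3LYP-D3(BJ)/def2-TZVP//B3LYP-D3(BJ)/def2-SVP in the gas phase. For the two sides it has a reaction energy of -45.9 kcal/mol between the separate, relaxed molecules of the two sides, in electronic energy at B3LYP-D3(BJ)/def2-TZVP//B3LYP-D3(BJ)/def2-SVP in the gas phase. Set against B3LYP-D3(BJ)/def2-SVP, B3LYP-D3(BJ)/def2-TZVP//B3LYP-D3(BJ)/def2-SVP lowers the barrier, counted from the reactant at its lowest located minimum, by 3.9 kcal/mol; both barriers are in electronic energy in the gas phase.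

Now take a second functional with the basis set of the optimisation, which makes ωB97X-D/def2-SVP. This single point yields a barrier of 47.5 kcal/mol above the reactant at its lowest located minimum, in electronic energy at ωB97X-D/def2-SVP//B3LYP-D3(BJ)/def2-SVP in the gas phase. Its figure for the two sides is a reaction energy of -41.9 kcal/mol between the separate, relaxed molecules of the two sides, in electronic energy at ωB97X-D/def2-SVP//B3LYP-D3(BJ)/def2-SVP in the gas phase. Set against B3LYP-D3(BJ)/def2-SVP, ωB97X-D/def2-SVP//B3LYP-D3(BJ)/def2-SVP raises the barrier, counted from the reactant at its lowest located minimum, by 7.8 kcal/mol; both barriers are in electronic energy in the gas phase.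

The second functional with the other basis set is ωB97X-D/def2-TZVP. Here the step has a barrier of 44.5 kcal/mol above the reactant at its lowest located minimum, in electronic energy at ωB97X-D/def2-TZVP//B3LYP-D3(BJ)/def2-SVP in the gas phase. The two sides are separated by a reaction energy of -43.8 kcal/mol between the separate, relaxed molecules of the two sides, in electronic energy at ωB97X-D/def2-TZVP//B3LYP-D3(BJ)/def2-SVP in the gas phase. Set against B3LYP-D3(BJ)/def2-SVP, ωB97X-D/def2-TZVP//B3LYP-D3(BJ)/def2-SVP raises the barrier, counted from the reactant at its lowest located minimum, by 4.8 kcal/mol; both barriers are in electronic energy in the gas phase.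

One level remains, M06-2X/def2-TZVP. It yields a barrier of 48.2 kcal/mol above the reactant at its lowest located minimum, in electronic energy at M06-2X/def2-TZVP//B3LYP-D3(BJ)/def2-SVP in the gas phase. For the two sides we get a reaction energy of -41.3 kcal/mol between the separate, relaxed molecules of the two sides, in electronic energy at M06-2X/def2-TZVP//B3LYP-D3(BJ)/def2-SVP in the gas phase. Set against B3LYP-D3(BJ)/def2-SVP, M06-2X/def2-TZVP//B3LYP-D3(BJ)/def2-SVP raises the barrier, counted from the reactant at its lowest located minimum, by 8.5 kcal/mol; both barriers are in electronic energy in the gas phase.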